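`CC[C:2]#[N+:1][N-:7]C.C[N:3]=[CH2:5]`

The first partner is a chain of three atoms, C2, N1 and N7: an ethyl group sits on C2, a methyl group sits on N7, and N1 bears no substituent. As drawn, C2 is triple-bonded to N1, N1 carries a positive formal charge and N7 a negative one. The second partner has a methyl group on N3, and N3 is double-bonded to C5, a methylene end. The reaction as drawn is `CC[C:2]#[N+:1][N-:7]C.C[N:3]=[CH2:5]>>CC[C:2]1=[N:1][N:7](C)[CH2:5][N:3]1C`. As drawn, from left to right, this step is a 1,3-dipolar cycloaddition of a nitrile imine to an imine.

Two bonds form, C2-N3 and N7-C5, and they close a ring of five atoms: C2, N1, N7, C5 and N3. N3-C5 drops to a single bond. C2-N1 is drawn triple on the left and double on the right. In the drawn product, C2 is bonded to N1, N3 and the ethyl group; C5 stands between N3 and N7 and keeps its two hydrogens; the methyl groups stay on N3 and N7. N1 stays bonded to C2 and N7 in the ring and carries no substituent on either side of the arrow. All atoms of both partners reappear in the product, which carries no formal charges.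

With the bonds named, the path can be followed from the reactant end. Unless something else is named, an energy here is an electronic energy at B3LYP-D3(BJ)/def2-SVP in the gas phase, and a barrier is counted from the complex of the two partners. By bond order is meant the Wiberg bond order in the IAO basis, by charge the IAO charge. The atoms to watch are C2, N3, N7 and C5: at 25% of the stretch of the path in which the bonds change the electronic energy at B3LYP-D3(BJ)/def2-SVP in the gas phase is 9.7 kcal/mol above the complex of the two partners, with C2-N3 at 2.32 Å (bond order 0.16), N7-C5 at 2.41 Å (0.17).

Where does the transition state lie? The transition state lies at 33% of the stretch of the path in which the bonds change. How high is the barrier? The calculation gives a barrier in electronic energy above the complex of the two partners at B3LYP-D3(BJ)/def2-SVP in the gas phase that comes to 10.2 kcal/mol. Beside it stands a barrier in electronic energy above the complex of the two partners at ωB97M-V/def2-TZVP//B3LYP-D3(BJ)/def2-SVP in the gas phase that comes to 11.2 kcal/mol. How far have the two forming bonds come at that point? The two forming bonds have made 22% of their change in bond order at the transition state, on average: by that measure (under 40% early, over 60% late) it is early; where it lies on the way, in per cent of the stretch, is another measure. The path has a single stage.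

Where do C2-N3 and N7-C5 stand on the way down from the saddle point? At 74% of the stretch of the path in which the bonds change the electronic energy at B3LYP-D3(BJ)/def2-SVP in the gas phase is 18.5 kcal/mol below the complex of the two partners, with C2-N3 at 1.63 Å (bond order 0.86), N7-C5 at 1.86 Å (0.74). The point at 74% of that stretch is not the path's end: its energy stands 37.3 kcal/mol above the minimum at the product end of the path. The step carries a reaction energy in electronic energy between the minima at the two ends of the path at B3LYP-D3(BJ)/def2-SVP in the gas phase that comes to -55.8 kcal/mol.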